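`C=[C:2]([O:5][CH:6]=O)[O:9]N`

The question is what barrier two kinds of calculation give for this step, where the step stands in its class, and what is to be allowed for on a next step of that class. C2 is the inner carbon of a terminal alkene and holds no hydrogen; besides the methylene end it carries two oxygen groups, an aminooxy group through O9 and a formyloxy group through O5. The step as drawn is `C=[C:2]([O:5][CH:6]=O)[O:9]N>>C=[C:2]=[O:5].N[O:9][CH:6]=O`. Steps of two public data sets, computed anew, with the same pattern of forming, breaking and order-changing bonds between the same elements make up its class. The reacting atoms are C2, O5, C6 and O9. O5 bridges C2 and C6, and O9 lies between C2 and the nitrogen of the amino group. C6 is the formyl carbon, bearing one hydrogen and a carbonyl oxygen. In the reactant, the path from O9 to C6 runs through C2 and O5, and the molecule as drawn holds no ring. Four bonds change in the same step: C6-O9 forms, C6-O5 breaks, C2-O9 breaks and C2-O5 rises to a double bond. The formyl group passes from O5 to O9, and O9 leaves C2. At the saddle point the reacting atoms form a ring of four atoms. The methylene end, the hydrogen and carbonyl oxygen on C6, the amino group and the nitrogen-oxygen bond stand unchanged on both sides as drawn. The products are ketene, in which C2 now bears two double bonds, one to the methylene carbon and one to O5, and a formate ester of hydroxylamine, in which O9 now bears C6 in place of C2. Both barriers are electronic energies in the gas phase, counted from the minimum at the reactant end of the path, on geometries from B3LYP-D3(BJ)/def2-SVP. From M06-2X/def2-TZVP to ωB97M-V/def2-TZVP this step's barrier goes from 45.6 kcal/mol to 42.8 kcal/mol: by -2.8 kcal/mol. Its class, 112 steps computed alike, has a median of -3.6 kcal/mol for that change, with eight of ten from -5.0 kcal/mol to -2.8 kcal/mol: this step lies at the upper edge of that span. Add the class's median to a barrier at M06-2X/def2-TZVP: in eight of ten or more of these steps the sum lay within 1.4 kcal/mol of the barrier at ωB97M-V/def2-TZVP; on a next step of the class allow for as much. For this step too the sum came within the allowance: 42.0 kcal/mol, 0.8 kcal/mol from its barrier at ωB97M-V/def2-TZVP; taken as it is, the barrier at M06-2X/def2-TZVP misses that at ωB97M-V/def2-TZVP by 2.8 kcal/mol; this step is itself among the 112 steps counted.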